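`O=[C:1]1[C@H:9]2[CH:8]=[CH:10][C@@:7](c3ccccc3)([O:5]1)[C:6](Cl)=[CH:2]2`

Which bonds have to break, and which have to be made, between C1, O5, C7 and C9 in `O=[C:1]1[C@H:9]2[CH:8]=[CH:10][C@@:7](c3ccccc3)([O:5]1)[C:6](Cl)=[CH:2]2>>O=[C:1]=[O:5].Cl[c:6]1[c:7](-c2ccccc2)[cH:10][cH:8][cH:9][cH:2]1`?

As drawn, from left to right, this step is a retro-Diels-Alder loss of carbon dioxide from the bicyclic adduct of a 2-pyrone and an alkyne.

Two bonds break: C9-C1 and C7-O5. What do they hold in the reactant? They tie a lactone bridge, the carbonyl carbon C1 and the ring oxygen O5, to the rest of the molecule.

What is that rest? The skeleton is a six-membered carbon ring, spanned across opposite corners by a bridge of two atoms. The bridge ends on C9, which carries a hydrogen, and on C7, which carries the phenyl group. The ring holds two double bonds, C8-C10 and C2-C6, and the chlorine stands on C6.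

What are the two products? C1 leaves with its carbonyl oxygen and with O5 as carbon dioxide, and O5-C1 rises to a double bond. The six ring carbons become the benzene ring of a chlorobiphenyl, with the chlorine on C6 and the phenyl group on the neighbouring C7.

Which bonds are new? No pair of atoms that stands apart in the reactant is bonded in the products. The change lies in bonds already drawn: C9-C8, C9-C2, C10-C7 and C7-C6, single in the reactant, gain double-bond character, and C8-C10 and C2-C6, double in the reactant, become bonds of the benzene ring.

Everything here is at B3LYP-D3(BJ)/def2-SVP in the gas phase, the geometries and harmonic frequencies too; throughout this class one molecule becomes two; for both reaction energies the reactant side's energy is taken off the product side's: a difference between the separate, relaxed molecules of the two sides; free energies are for ideal gases at 298.15 K, each species at 1 atm. For this step the calculation gives a reaction energy of -49.8 kcal/mol in electronic energy and of -62.9 kcal/mol in free energy: its correction is -13.1 kcal/mol. By itself the entropy term is -12.4 kcal/mol: each of the two products has translation and rotation of its own, where the one reactant had a single share; the remaining -0.7 kcal/mol of the correction comes from zero-point energy and thermal enthalpy.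

Over all 8,144 computed steps in which one molecule becomes two, whatever their class, none larger than 24 non-hydrogen atoms, around a median of -15.1 kcal/mol, four in five of the corrections lie from -17.1 kcal/mol to -13.3 kcal/mol; so a step of no known class is estimated by its electronic reaction energy less 15.1 kcal/mol, with 2.0 kcal/mol as the margin. That margin comes from the steps counted, most of which lose a small molecule, and does not hold for every class: many steps that split a molecule take off about 18 kcal/mol.

In this one class 367 steps are counted: median correction -13.5 kcal/mol, four fifths of them between -14.4 kcal/mol and -12.9 kcal/mol; this step's own correction lies inside that range. Knowing the class sharpens the estimate: take 13.5 kcal/mol off the electronic reaction energy of a further step to reach the one in free energy, margin 0.9 kcal/mol (how far that range reaches from its median); what the margin covers is the correction's spread, not the error of a reaction energy.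

Worked on this step, the rule by the count of molecules gives -64.9 kcal/mol; computed: -62.9 kcal/mol; 2.0 kcal/mol apart, inside the count's margin of 2.0 kcal/mol. Worked with the class's median, -49.8 kcal/mol less 13.5 kcal/mol comes to -63.3 kcal/mol, 0.4 kcal/mol from the computed -62.9 kcal/mol, inside the class's margin of 0.9 kcal/mol; of the two the class's rule lands nearer.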